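On the left of `C[Si](C)(C)O[C:3]1=[CH:2][C:7](=O)[C@H:4]1C#N>>C[Si](C)(C)O/[C:3]([CH:2]=[C:7]=O)=[CH:4]\C#N`, a trimethylsilyloxy group sits on C3 of a four-membered carbon ring, a cyano group sits on C4 and the carbonyl oxygen sits on C7, while C2 carries a hydrogen. Reading across the arrow, C7-C4 breaks, C7-C2 rises to a double bond, C3-C4 rises to a double bond, and C2-C3 drops to a single bond. C7 keeps its oxygen and C4 keeps its cyano group, and the stereocentre drawn at C4 in the ring is gone from the open chain. As drawn, from left to right, this step is an electrocyclic ring opening of a cyclobutenone to a vinylketene.

The saddle point of this step and the minima on both sides were optimised at B3LYP-D3(BJ)/def2-SVP, and each other level here is a single point on those same geometries. Several things stand open. How high is the barrier to breaking C7-C4 at the level of the geometry? What do the other levels give for this one saddle point? What reaction energy goes with each of them? And how large is the shift of each barrier against the geometry's own level?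

Energies are given in electronic energy at B3LYP-D3(BJ)/def2-SVP in the gas phase, unless something else is named, and a barrier is counted from the minimum at the reactant end of the path. For the breaking of C7-C4, the calculation finds a barrier in electronic energy above the minimum at the reactant end of the path at B3LYP-D3(BJ)/def2-SVP in the gas phase that comes to 14.6 kcal/mol. A single point on the same saddle point and minima gives a barrier in electronic energy above the minimum at the reactant end of the path at M06-2X/6-31G(d)//B3LYP-D3(BJ)/def2-SVP in the gas phase that comes to 18.9 kcal/mol. The second single point on those structures comes out with a barrier in electronic energy above the minimum at the reactant end of the path at M06-2X/6-311+G(d,p)//B3LYP-D3(BJ)/def2-SVP in the gas phase that comes to 17.9 kcal/mol.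

Now the reaction energies, from the ring to the open chain. For the whole step, the computed value is a reaction energy of -3.9 kcal/mol in electronic energy between the minima at the two ends of the path at B3LYP-D3(BJ)/def2-SVP in the gas phase. The first single point yields a reaction energy of -0.8 kcal/mol in electronic energy between the minima at the two ends of the path at M06-2X/6-31G(d)//B3LYP-D3(BJ)/def2-SVP in the gas phase. The second yields a reaction energy of -2.6 kcal/mol in electronic energy between the minima at the two ends of the path at M06-2X/6-311+G(d,p)//B3LYP-D3(BJ)/def2-SVP in the gas phase.

The two shifts of the barrier come next, in the same order of levels. Going from B3LYP-D3(BJ)/def2-SVP to M06-2X/6-31G(d)//B3LYP-D3(BJ)/def2-SVP, in electronic energy in the gas phase, raises the barrier, counted from the minimum at the reactant end of the path, by 4.4 kcal/mol. For the remaining single point on this saddle point, going from B3LYP-D3(BJ)/def2-SVP to M06-2X/6-311+G(d,p)//B3LYP-D3(BJ)/def2-SVP, in electronic energy in the gas phase, raises the barrier, counted from the minimum at the reactant end of the path, by 3.4 kcal/mol.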